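In `C[B:3](C)[O:9][C:6](c1ccncc1)=[CH2:8].[CH2:2]=[O:4]>>C[B:3](C)[O:4][CH2:2][CH2:8][C:6](c1ccncc1)=[O:9]`, the bonds to be made are C8-C2 and B3-O4, and the bond to be broken is O9-B3. The step drawn here, read from left to right, is an aldol addition of a boron enolate to an aldehyde over a ring of six in which boron passes from the enolate's oxygen to the aldehyde's. The enolate is `[CH2:8]=[C:6]([O:9][B:3](C)C)c1ccncc1`. Its boron atom B3 carries two methyl groups and is bonded to O9, and O9 is bonded to C6. C6 bears a pyridine ring, attached through the ring carbon opposite the ring nitrogen, and is double-bonded to C8, a terminal methylene carbon with two hydrogens. The aldehyde is formaldehyde, `[CH2:2]=[O:4]`, in which C2 carries two hydrogens and is double-bonded to O4. The single product is `C[B:3](C)[O:4][CH2:2][CH2:8][C:6](=[O:9])c1ccncc1`, an open chain that runs from B3 through O4, C2 and C8 to C6. C6-O9 rises to a double bond, and C6 becomes a ketone carbon bearing the pyridine ring. C8-C6 drops to a single bond. O4-C2 drops to a single bond as well. On the product side, C2 and C8 are neighbouring methylene carbons, O4 links C2 to boron, and O9 is the ketone oxygen, bonded to C6 alone. All energies are electronic energies in the gas phase; the two levels differ in how the energy is computed, not in the structures: the geometries are those of B3LYP-D3(BJ)/def2-SVP; reaction energies are differences between the separate, relaxed molecules of the two sides. At M06-2X/def2-TZVP this step's reaction energy is -33.5 kcal/mol; at ωB97M-V/def2-TZVP it is -33.8 kcal/mol: the reaction energy shifts by -0.3 kcal/mol. For this class (70 counted steps), the median shift is -0.8 kcal/mol, with eight of ten between -1.3 kcal/mol and -0.2 kcal/mol; this step, one of those counted, lies inside that span. On a further step of the class, take 0.8 kcal/mol off the value at M06-2X/def2-TZVP, and the result estimates that step's reaction energy at ωB97M-V/def2-TZVP, give or take 0.6 kcal/mol (how far that span reaches from its median); it is the shift's spread that the margin measures: how near either level comes to the true value is another matter; a margin of more than half the median (0.6 kcal/mol on 0.8 kcal/mol) leaves the sign of the shift settled in eight cases of ten and its size open between -1.3 kcal/mol and -0.2 kcal/mol: what carries over is which way, not how far. For this step the rule yields -33.5 kcal/mol less 0.8 kcal/mol, that is -34.3 kcal/mol, against -33.8 kcal/mol at ωB97M-V/def2-TZVP, 0.5 kcal/mol away, inside the margin; if the 0.8 kcal/mol is left out, the gap comes to 0.3 kcal/mol, which is less: this step fares better without the rule.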